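`CC[B:2](CC)[CH2:5][C:8]#[N:4]`

Notes to self, starting from the drawing. Boron B2 carries two ethyl groups, and its third neighbour is the methylene carbon C5. C5 is bonded to C8, the carbon of the cyano group, and N4 is the nitrogen of that group. As drawn: `CC[B:2](CC)[CH2:5][C:8]#[N:4]>>CC[B:2](CC)[N:4]=[C:8]=[CH2:5]`. On the right, B2 still carries both ethyl groups, but its third neighbour is now N4. B2-N4 forms and B2-C5 breaks. In the drawing, C5-C8 rises to a double bond and C8-N4 drops to a double bond, which leaves C5 as a methylene end. The step drawn here, read from left to right, is a 1,3 shift of boron from carbon to nitrogen in alpha-boryl nitriles.

What should happen, going by the structures alone? The forecaster pictured B2, C5, C8 and N4 in a cyclic arrangement. It expected the empty orbital on boron to bridge C5 and N4. The forecaster reasoned that a nitrile nitrogen would be a weak donor. Boron should have trouble reaching N4 because the nitrogen lone pair would point away from the chain. The nitrile would have to bend appreciably first. The forecaster expected the product to be less stable than the nitrile. It reasoned that the step would be uphill and that the transition state would sit late. The forecaster thought that B2-C5 would be largely stretched before B2-N4 reached its final length. It expected a single continuous event with no hidden intermediate. The forecaster judged that the cyclic arrangement and the bending of the nitrile should set the height of the barrier.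

Ground rules for the numbers: here the level is B3LYP-D3(BJ)/def2-SVP in the gas phase, energies are told in electronic energy and a barrier is measured from the minimum at the reactant end of the path, save where something else is named. Charges are IAO charges and bond orders are Wiberg bond orders in the IAO basis.

Where does the transition state lie? The transition state comes at 48% of the stretch of the path in which the bonds change. For B2-N4 and B2-C5 in the calculation, the point at 48% of the stretch of the path in which the bonds change has an electronic energy at B3LYP-D3(BJ)/def2-SVP in the gas phase of 25.5 kcal/mol above the minimum at the reactant end of the path, with 1.68 Å for B2-N4 (bond order 0.62), 2.13 Å for B2-C5 (0.40).

How far have the two bonds moved by that point? The blind forecast that the transition state would be late does not hold: the two forming and breaking bonds have made 57% of their change in bond order at the transition state, on average: by that measure (under 40% early, over 60% late) it is central; where it lies on the way, in per cent of the stretch, is another measure.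

Do B2-C5 and B2-N4 change one after the other? The blind forecast that B2-C5 would change before B2-N4 along the path stays open: the calculation does not settle it. As for the shape of the path, the forecast that the path would run in one stage holds: along the path the bonds change in one stage.

How high is the saddle point? The calculation gives a barrier of 25.5 kcal/mol above the minimum at the reactant end of the path, in electronic energy at ωB97M-V/def2-TZVP//B3LYP-D3(BJ)/def2-SVP in the gas phase. The path's own figure is a barrier of 25.5 kcal/mol above the minimum at the reactant end of the path, in electronic energy at B3LYP-D3(BJ)/def2-SVP in the gas phase. The blind forecast of 25.0 kcal/mol for the barrier in electronic energy above the minimum at the reactant end of the path at B3LYP-D3(BJ)/def2-SVP in the gas phase was 0.5 kcal/mol too low, which counts as a hit.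

Then, for B2-N4 and B2-C5, the point at 98% of the stretch of the path in which the bonds change has an electronic energy at B3LYP-D3(BJ)/def2-SVP in the gas phase of 10.7 kcal/mol above the minimum at the reactant end of the path, with 1.48 Å for B2-N4 (bond order 0.99), 3.11 Å for B2-C5 (0.04). From the point at 98% of that stretch the energy has 17.9 kcal/mol yet to fall to the minimum at the product end of the path. The calculation gives a reaction energy of -7.2 kcal/mol between the minima at the two ends of the path, in electronic energy at B3LYP-D3(BJ)/def2-SVP in the gas phase. On the same geometries the more reliable ωB97M-V/def2-TZVP gives this step a reaction energy of 0.0 kcal/mol.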